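How high is the barrier of this step, and how far does that number differ from one level of theory to the next?

Let us start with the bonds. One bond has to be made and one has to be broken in `CC(C)(C)O/[CH:4]=[CH:5]\[CH2:6][O:9][C:8]#[N:7]>>CC(C)(C)O[C@H:4]([CH:5]=[CH2:6])[N:7]=[C:8]=[O:9]`: N7-C4 forms and O9-C6 breaks. Read the left side atom by atom. C4 carries the tert-butoxy group and is joined by a double bond to C5. C5 is joined to the methylene carbon C6, and C6 holds O9. O9 holds C8, and C8 is tied to N7 by a triple bond. On the right side, C4 has its new bond to N7 and keeps the tert-butoxy group. C5-C4 drops to a single bond, and C6-C5 rises to a double bond. C8-O9 rises to a double bond as well, and N7-C8 is drawn double. As drawn, from left to right, this step is a [3,3]-sigmatropic rearrangement of an allylic cyanate or thiocyanate to an isocyanate or isothiocyanate. Walk from N7 through C8, O9, C6 and C5 to C4: at the saddle point these reacting atoms form a ring of six atoms.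

The calculation located that saddle point and the minima on both sides at B3LYP-D3(BJ)/def2-SVP in the gas phase, and this is the geometry's own level. The other two levels here are single points on those geometries. What does each level give for the barrier? And how far does each number stand from the one at the geometry's own level?

Unless something else is named, an energy here is an electronic energy at B3LYP-D3(BJ)/def2-SVP in the gas phase, and a barrier is counted from the reactant at its lowest located minimum. The step starts with a 9.4 kcal/mol barrier at B3LYP-D3(BJ)/def2-SVP in the gas phase, in electronic energy, above the reactant at its lowest located minimum. With the dispersion term left out, the step has an 11.1 kcal/mol barrier at B3LYP/def2-SVP//B3LYP-D3(BJ)/def2-SVP in the gas phase, in electronic energy, above the reactant at its lowest located minimum. The third level brings a 10.5 kcal/mol barrier at PBE0-D3(BJ)/def2-TZVP//B3LYP-D3(BJ)/def2-SVP in the gas phase, in electronic energy, above the reactant at its lowest located minimum.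

Now the other end of the path: what separates the two minima? The geometry's own level places a reaction energy of -24.4 kcal/mol at B3LYP-D3(BJ)/def2-SVP in the gas phase, in electronic energy, between the reactant and the product, each at its lowest located minimum. With the dispersion term left out, the step has a reaction energy of -24.4 kcal/mol at B3LYP/def2-SVP//B3LYP-D3(BJ)/def2-SVP in the gas phase, in electronic energy, between the reactant and the product, each at its lowest located minimum. The third level brings a reaction energy of -24.7 kcal/mol at PBE0-D3(BJ)/def2-TZVP//B3LYP-D3(BJ)/def2-SVP in the gas phase, in electronic energy, between the reactant and the product, each at its lowest located minimum.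

That leaves your second question, for the barrier. Take the dispersion term to begin with. At B3LYP-D3(BJ)/def2-SVP, in electronic energy, the D3(BJ) dispersion term lowers the barrier, counted from the reactant at its lowest located minimum, by 1.7 kcal/mol. Then comes the third level. Set against B3LYP-D3(BJ)/def2-SVP, PBE0-D3(BJ)/def2-TZVP//B3LYP-D3(BJ)/def2-SVP raises the barrier, counted from the reactant at its lowest located minimum, by 1.1 kcal/mol, both in electronic energy in the gas phase.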